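In `OC1C[CH2:6][CH:5]1[OH:4].[O:2]=[CH2:8]>>OC(C[CH2:6][CH2:8][OH:2])[CH:5]=[O:4]` two bonds have to be made, C8-C6 and O2-H4, and two have to be broken, C6-C5 and O4-H4. Sorted by what happens to the bonds, this step stands with steps that start from two molecules, from a public data set, recomputed alike, in which likewise a carbon-carbon bond forms, a hydrogen-oxygen bond forms, a carbon-carbon bond breaks, a hydrogen-oxygen bond breaks, a carbon-oxygen single bond becomes a double bond and a carbon-oxygen double bond becomes a single bond. Of a structure only the changing bonds, and which of them have an atom in common, decide on membership; 10 non-hydrogen atoms is the largest member's size. One partner is a cyclobutane, a ring of four carbons, with hydroxyl groups on two neighbouring ring carbons. C5 is one of those two carbons: it bears one hydrogen and the hydroxyl oxygen O4, which carries H4, and its two ring bonds run to C6 and to the other hydroxyl-bearing carbon. C6 is a ring methylene, and an unlabelled methylene links it to that other hydroxyl-bearing carbon. The second partner is formaldehyde, where C8 bears two hydrogens and is doubly bonded to O2. C6-C5 is a ring bond, so the four-membered ring opens. C5-O4 rises to a double bond and C8-O2 drops to a single bond. The product is an open chain of five carbons with no ring. At one end C5 is now an aldehyde carbon with O4 as its carbonyl oxygen. At the other end C6 bears C8 as a new neighbour, and C8 is a methylene carrying a new hydroxyl group, O2 with the former H4. The geometries come from B3LYP-D3(BJ)/def2-SVP; the barriers, electronic energies in the gas phase, count from the separated molecules. From B3LYP-D3(BJ)/def2-SVP to ωB97M-V/def2-TZVP this step's barrier goes from 36.1 kcal/mol to 45.8 kcal/mol: by +9.7 kcal/mol. That move has a median of +9.9 kcal/mol in its class (119 steps computed alike) and runs from +7.4 kcal/mol to +12.7 kcal/mol in eight of ten: this step lies inside that span. For a next step of this class computed alike, add the class's median to its barrier at B3LYP-D3(BJ)/def2-SVP and allow 2.8 kcal/mol either way for the barrier at ωB97M-V/def2-TZVP: it held in eight of ten or more of these steps. Taken as it is, this step's barrier at B3LYP-D3(BJ)/def2-SVP misses the one at ωB97M-V/def2-TZVP by 9.7 kcal/mol; the sum with the median, 46.0 kcal/mol, is 0.2 kcal/mol off, within the allowance. This step is itself among the 119 steps counted.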